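`CCc1cccc([C:2]#[N+:5][S-:7])c1.Br[C:3]#[CH:1]`

Two bonds have to be made, C2-C1 and S7-C3, and the drawn step says where they go: `CCc1cccc([C:2]#[N+:5][S-:7])c1.Br[C:3]#[CH:1]>>CCc1cccc(-[c:2]2[n:5][s:7][c:3](Br)[cH:1]2)c1`. Take the drawing apart before trusting it. Every atom on the left stands again on the right, so nothing has to leave. In `CCc1cccc([C:2]#[N+:5][S-:7])c1` C2 carries the ethyl-bearing benzene ring and a triple bond to N5. N5 carries a formal plus charge, and S7, bonded to N5, a formal minus charge. In `Br[C:3]#[CH:1]` C3 carries the bromine, C1 carries the hydrogen, and a triple bond joins the two. On the right, C2-N5 and C1-C3 both stand in the new ring. The ring of the product has five members. The labels fix which end meets which: C2 goes to C1, the carbon with the hydrogen, and S7 goes to C3, the carbon with the bromine. The benzene ring stays on C2 and the bromine stays on C3. The step drawn here, read from left to right, is a 1,3-dipolar cycloaddition of a nitrile sulfide to an alkyne.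

An energy has to come from the calculation. For what comes, unless something else is named, an energy here is an electronic energy at B3LYP-D3(BJ)/def2-SVP in the gas phase, and a barrier is counted from the complex of the two partners. As for how bonds are gauged, the bond orders are of Wiberg's kind, in the IAO basis and the charges are IAO charges. The atoms to watch are C2 with C1, and S7 with C3. How far apart do these pairs stand, and at what energy? At 1% of the stretch of the path in which the bonds change the electronic energy at B3LYP-D3(BJ)/def2-SVP in the gas phase is 12.5 kcal/mol above the complex of the two partners, with C2-C1 at 2.57 Å (bond order 0.07), S7-C3 at 2.94 Å (0.08).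

Where does the transition state lie? The transition state comes at 21% of the stretch of the path in which the bonds change. Judged by how far the bond changes have come, the transition state is early. What do C2-C1 and S7-C3 measure at that transition state? At 21% of the stretch of the path in which the bonds change the electronic energy at B3LYP-D3(BJ)/def2-SVP in the gas phase is 15.7 kcal/mol above the complex of the two partners, with C2-C1 at 2.33 Å (bond order 0.22), S7-C3 at 2.75 Å (0.21). How high is that barrier, and how does a second level of theory put it? The calculation gives a barrier of 15.7 kcal/mol in electronic energy above the complex of the two partners at B3LYP-D3(BJ)/def2-SVP in the gas phase, and beside it stands a barrier of 17.7 kcal/mol in electronic energy above the complex of the two partners at ωB97M-V/def2-TZVP//B3LYP-D3(BJ)/def2-SVP in the gas phase. The path runs in one stage.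

The drawing demands a bond at C2-C1 and another at S7-C3. Are they there in the calculation, with lengths and bond orders to show for it? At 97% of the stretch of the path in which the bonds change the electronic energy at B3LYP-D3(BJ)/def2-SVP in the gas phase is 61.3 kcal/mol below the complex of the two partners, with C2-C1 at 1.49 Å (bond order 1.16), S7-C3 at 1.91 Å (1.06). The point at 97% of that stretch is not the path's end: its energy stands 14.7 kcal/mol above the minimum at the product end of the path. The step carries a -76.0 kcal/mol reaction energy in electronic energy between the minima at the two ends of the path at B3LYP-D3(BJ)/def2-SVP in the gas phase. This step's reaction energy is better taken from ωB97M-V/def2-TZVP, which on the same geometries gives -84.1 kcal/mol.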